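What barrier does the calculation give for the step `C[O:9][CH:5](O)[CH:8](C)[OH:3]>>C[O:9][CH:8](C)[CH:5](O)[OH:3]`, how does this step stand among its class, and what allowance is due on a next step of that class? As drawn, C5 and C8 are neighbours on a chain of three carbons that ends in a methyl group on C8. C5 carries the methoxy oxygen O9, an unlabelled hydroxyl group and one hydrogen. The reactant is a hemiacetal at C5. C8 carries the hydroxyl oxygen O3, the methyl group and one hydrogen. What changes in this step is this: two carbon-oxygen bonds form and two carbon-oxygen bonds break; the class of this step holds steps that start from one molecule, taken from two public data sets and computed anew, that share one pattern of such changes with it. Of a structure only the changing bonds, and which of them have an atom in common, decide on membership; 9 non-hydrogen atoms is the largest member's size. Reactant and product are isomers, each an open chain with no ring as drawn. O9 passes from C5 to C8: C5-O9 breaks and C8-O9 forms. O3 passes from C8 to C5: C8-O3 breaks and C5-O3 forms. At the saddle point the reacting atoms C5, O9, C8 and O3 form a ring of four atoms. In the product C5 is a geminal diol carbon, with O3 beside the unlabelled hydroxyl group, and C8 bears the methoxy group beside its methyl group. Barriers from the minimum at the reactant end of the path, in electronic energy, in the gas phase, on geometries optimised at B3LYP-D3(BJ)/def2-SVP. -0.3 kcal/mol: by so much this step's barrier moves from B3LYP/def2-SVP, 83.9 kcal/mol, to B3LYP-D3(BJ)/def2-SVP, 83.6 kcal/mol. The class's own record, 127 steps computed alike: a median move of -0.3 kcal/mol, eight of ten from -0.6 kcal/mol to 0.0 kcal/mol: this step lies inside that span. In the median the class hardly moves, by -0.3 kcal/mol: what matters is the allowance; the barrier at B3LYP-D3(BJ)/def2-SVP of a next step computed alike is estimated by its barrier at B3LYP/def2-SVP with the class's median added, give or take 0.3 kcal/mol: eight of ten or more of the counted steps lay inside. For this step the sum of 83.9 kcal/mol and the median is 83.6 kcal/mol; the barrier at B3LYP-D3(BJ)/def2-SVP is 83.6 kcal/mol, 0.0 kcal/mol away, within the allowance; without the median the distance is 0.3 kcal/mol. The 127 steps counted include this step.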